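The bonds that have to be made and broken are labelled in the reaction as drawn, `CC(C)[N+:2](=[CH2:8])[C-:1](C#N)[C:5](C1CC1)=[O:3]>>CC(C)[N:2]1[CH2:8][O:3][C:5](C2CC2)=[C:1]1C#N`. C8-O3 is the one new bond. It joins the methylene carbon C8, which stands on N2, to the acyl oxygen O3, which stands on C5, and no bond breaks outright. Of the bonds already present, N2-C8 drops to a single bond, C5-O3 drops to a single bond, and C1-C5 rises to a double bond. On the left, N2 carries a formal positive charge and C1 a formal negative charge; on the right, neither atom carries one. C1 holds the cyano group throughout, C5 holds the cyclopropyl ring, and N2 holds the isopropyl group. In the product, N2, C8, O3, C5 and C1 make up a five-membered ring. As drawn, from left to right, this step is a ring closure of an acyl azomethine ylide to a 4-oxazoline.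

All of this is a matter of the drawing; a height for the step needs a calculation. The saddle point and the minima on both sides were optimised at B3LYP-D3(BJ)/def2-SVP in the gas phase, and every other level in this discussion is a single point on those geometries. Two questions are open. How high does the barrier to closing C8-O3 come out at each level, and how far does the number differ from one level to the next? And what is the energy of the product relative to the reactant at each of them? Energies are given in electronic energy at B3LYP-D3(BJ)/def2-SVP in the gas phase and a barrier is counted from the reactant at its lowest located minimum, unless something else is named.

The shifts come here, ahead of the barriers themselves; each one starts from the level at which the geometries were optimised. Two of the three single-point levels keep the basis set of the optimisation, and they come first here; the remaining one has a basis set of its own. For the first of the pair, going from B3LYP-D3(BJ)/def2-SVP to PBE0-D3(BJ)/def2-SVP//B3LYP-D3(BJ)/def2-SVP, in electronic energy in the gas phase, moves the barrier, counted from the reactant at its lowest located minimum, by 1.0 kcal/mol: the two values count as about the same. For the second, going from B3LYP-D3(BJ)/def2-SVP to ωB97X-D/def2-SVP//B3LYP-D3(BJ)/def2-SVP, in electronic energy in the gas phase, lowers the barrier, counted from the reactant at its lowest located minimum, by 1.1 kcal/mol. For the remaining level, going from B3LYP-D3(BJ)/def2-SVP to M06-2X/6-311+G(d,p)//B3LYP-D3(BJ)/def2-SVP, in electronic energy in the gas phase, moves the barrier, counted from the reactant at its lowest located minimum, by 0.7 kcal/mol: the two values count as about the same.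

Now the barriers themselves, in that same order of levels. The optimisation level itself yields an 8.0 kcal/mol barrier at B3LYP-D3(BJ)/def2-SVP in the gas phase, in electronic energy, above the reactant at its lowest located minimum for closing C8-O3. The first single point gives a 7.0 kcal/mol barrier at PBE0-D3(BJ)/def2-SVP//B3LYP-D3(BJ)/def2-SVP in the gas phase, in electronic energy, above the reactant at its lowest located minimum. The second gives a 6.9 kcal/mol barrier at ωB97X-D/def2-SVP//B3LYP-D3(BJ)/def2-SVP in the gas phase, in electronic energy, above the reactant at its lowest located minimum. The third gives an 8.7 kcal/mol barrier at M06-2X/6-311+G(d,p)//B3LYP-D3(BJ)/def2-SVP in the gas phase, in electronic energy, above the reactant at its lowest located minimum.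

Now the energy of the product relative to the reactant, again in the same order of levels. The optimisation level yields a -2.6 kcal/mol reaction energy at B3LYP-D3(BJ)/def2-SVP in the gas phase, in electronic energy, between the reactant and the product, each at its lowest located minimum. The first single point gives a -6.6 kcal/mol reaction energy at PBE0-D3(BJ)/def2-SVP//B3LYP-D3(BJ)/def2-SVP in the gas phase, in electronic energy, between the reactant and the product, each at its lowest located minimum. The second gives a -7.8 kcal/mol reaction energy at ωB97X-D/def2-SVP//B3LYP-D3(BJ)/def2-SVP in the gas phase, in electronic energy, between the reactant and the product, each at its lowest located minimum. The third gives a -7.0 kcal/mol reaction energy at M06-2X/6-311+G(d,p)//B3LYP-D3(BJ)/def2-SVP in the gas phase, in electronic energy, between the reactant and the product, each at its lowest located minimum.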